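A: `CC(C)(C)CCC(F)(F)[C:9](C)=[O:8].[FeH2:1]<-1<-2(<-[C-]#[O+])<-[P:6](C(C)C)(C(C)C)CC[NH:4]1CC[P:3]2(C(C)C)C(C)C>>CC(C)(C)CCC(F)(F)[C@@H:9](C)[O-:8].[FeH+:1]<-1<-2(<-[C-]#[O+])<-[P:3](C(C)C)(CC[NH:4]1CC[P:6]2(C(C)C)C(C)C)C(C)C`. In the drawing C9-H1a forms, and Fe1-H1a breaks.

B: Structures and energies stem from a neural network potential, OrbMol v2.

A: What kind of step do we have in front of us?

B: The change drawn is a hydride transfer from iron to a carbonyl carbon, which gives an ion pair.

A: Then start with the metal. What sits on it?

B: In the starting complex Fe1 bears carbon monoxide and an amine pincer with two diisopropylphosphino arms. Each phosphorus atom, P3 and P6, links to N4 through a chain of carbon atoms. H1a and H1b sit on Fe1 as well, and H4 sits on N4.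

A: And the other partner?

B: A ketone. C9 carries O8, a methyl group and a carbon with fluorine atoms, and a tert-butyl group ends the chain behind that carbon.

A: What does the end of the drawing change?

B: C9 carries the former H1a and becomes a stereocentre, O8 carries the negative charge, and Fe1 the positive one. The Fe1-H1b link stays in place.

A: The drawing leaves some things open. Do the partners meet before the hydrogen moves?

B: The two molecules lie together as one complex at the start.

A: Which spin state applies?

B: All three points were computed with paired spins, as a singlet.

A: What becomes of H4?

B: H4 stays on N4, and at the end it holds O8 in an ion pair, and its own move was not followed.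

A: Does H1a lose all contact with the metal?

B: At the end H1a still bridges to Fe1, though the drawing shows no bond.

A: Now the shape along the way. What does the saddle look like?

B: C9-H1a measures 1.67 Å at the saddle, and Fe1-H1a reads 1.65 Å at the transition state. O8-C9 measures 1.24 Å at the saddle, and O8···H4 is 2.29 Å at the saddle. N4-H4 is 1.02 Å in the transition structure, and Fe1-H1b is 1.55 Å at the transition state. At the transition state Fe1-N4 stands at 2.08 Å, and at the transition state Fe1-P3 reads 2.20 Å. At the transition state Fe1-P6 comes to 2.20 Å.

A: And the geometry of the two minima?

B: Bond lengths at the start and the end are left out, as too few were checked.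

A: On to the energies, then. What stands behind them?

B: OrbMol v2 imitates ωB97M-V/def2-TZVPD; a small network trained at this level on similar steps corrected its electronic energies. Electronic energies contain no zero-point energy, and a hydrogen moves in this step. Barriers are counted from the starting minimum, in gas-phase electronic energy. The forward step takes a climb of 2.9 kcal/mol to the saddle point. A single arrangement and conformer of the partners was followed, and a lower one is not ruled out.

A: What does the return path cost?

B: The drawing's end point pays 4.8 kcal/mol for the reverse step. Counted from the start, the final form is 1.9 kcal/mol lower. One barrier of the step, forward or back, lies near the method's error.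

A: What about the rest of the cycle?

B: Just this one step of the cycle was computed.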